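`CC(=O)c1cccc[c:6]1[O:9]/[C:8](C)=[N:4]/C`

How high is the climb when the aryl ring moves from O9 to N4, and what does the transition state look like?

Start with what the forecaster could see, and what not. It had the structures, the list of bonds that change, the level and the medium, and it had no number from the calculation: no energy, no length, no bond order. The reactant is `C/[N:4]=[C:8](\C)[O:9][c:6]1ccccc1C(C)=O` and the product is `CC(=O)c1cccc[c:6]1[N:4](C)[C:8](C)=[O:9]`. The drawn reactant holds one six-membered ring with an acetyl group on one ring carbon. The neighbouring ring carbon is C6, which carries O9. O9 is joined to C8, and C8 is double-bonded to N4, which bears a methyl group. In the product, C6 carries N4 and O9 is the carbonyl oxygen on C8. C6-N4 forms and C6-O9 breaks. In the same step, C8-N4 drops to a single bond and O9-C8 rises to a double bond.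

The forecaster reasoned that N4 would attack C6 as a nucleophile, with the leaving oxygen tethered to it through C8. It expected the acetyl group to take up the charge pushed into the ring and to lower the barrier. The forecaster judged that a tight cyclic transition state with a disrupted ring should be costly all the same, and it concluded that this cost would keep the barrier substantial in spite of the acetyl group. The forecaster reasoned that both partial bonds should be only moderately stretched in so tight an arrangement. It expected the bond from C6 to N4 to be the longer of the two, since the bond from C6 to O9 would start short and would lengthen less than the new bond would have to contract. The forecaster inferred a central transition state, with bond making and bond breaking roughly balanced.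

Now the energies: unless something else is named, an energy here is an electronic energy at B3LYP-D3(BJ)/def2-SVP in the gas phase, and a barrier is counted from the minimum at the reactant end of the path. The calculation puts the step at a barrier of 32.3 kcal/mol in electronic energy above the minimum at the reactant end of the path at B3LYP-D3(BJ)/def2-SVP in the gas phase. The blind forecast of 33.0 kcal/mol for the barrier in electronic energy above the minimum at the reactant end of the path at B3LYP-D3(BJ)/def2-SVP in the gas phase was 0.7 kcal/mol too high, which counts as a hit. Beyond the top, the step closes with a reaction energy in electronic energy between the minima at the two ends of the path at B3LYP-D3(BJ)/def2-SVP in the gas phase that comes to -19.1 kcal/mol.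

Next comes the geometry of the top of that climb. The transition state carries a single imaginary frequency of 435i cm-1. Of the stretching of the two forming and breaking bonds in the imaginary mode, C6-N4 makes up 68%.

Turn to the nitrogen side. The path finishes with C6-N4 at 1.43 Å at the product end of the path, and the transition state has C6-N4 at 1.76 Å at the transition state. The forecast of 2.02 Å for C6-N4 was 0.26 Å too long.

The oxygen side is the other partial bond. The path opens with C6-O9 at 1.37 Å at the reactant end of the path, and the transition state has C6-O9 at 1.57 Å at the transition state. The forecast of 1.86 Å for C6-O9 was 0.29 Å too long.

Lengths tell one part of the story, and the electrons tell another. One convention comes in here: bond orders are Wiberg bond orders in the IAO basis and charges are IAO charges. At the transition state the optimised structure has a bond order of 0.57 for C6-N4 at the transition state and a bond order of 0.71 for C6-O9. Around C8 there is a bond order of 1.22 for O9-C8 and a bond order of 1.55 for C8-N4. At N4 the calculation pairs N4 with a charge of -0.33 e at the reactant end of the path with N4 with a charge of -0.20 e at the transition state. At O9 the same comparison sets O9 with a charge of -0.32 e at the reactant end of the path beside O9 with a charge of -0.35 e at the transition state.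

That leaves the look of the transition state as a whole. C6-N4 has made 56% of its change in bond order, while C6-O9 has made 30% of its change in bond order. Bond making thus runs ahead of bond breaking, where the forecaster expected the two to be roughly balanced. On average the two forming and breaking bonds stand at 43% of their change in bond order. The two bonds also come with a synchronicity of 0.69 at the transition state. Along the path the bonds change in one stage. The blind forecast that the transition state would be central holds: the transition state is central.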